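`C[N@@+:9](c1cccc(Cl)c1)([CH2:1][C:7]#[CH:8])[O-:2]`

C8-O2 has to be made and C1-N9 has to be broken in `C[N@@+:9](c1cccc(Cl)c1)([CH2:1][C:7]#[CH:8])[O-:2]>>C[N:9](c1cccc(Cl)c1)[O:2][CH:8]=[C:7]=[CH2:1]`. As drawn, from left to right, this step is a [2,3] shift of propargylamine N-oxides to O-allenyl hydroxylamines. Notes on the reactant `[CH:8]#[C:7][CH2:1][N@+:9](C)([O-:2])c1cccc(Cl)c1`: N9 is a quaternary nitrogen with a formal plus charge, and O2 on it carries the formal minus charge. The four different groups on N9 are O2, a methyl group, a benzene ring with chlorine meta to N9, and the propargyl chain through C1, and N9 is drawn as a stereocentre. That chain runs from the methylene C1 to C7, and C7 is triple-bonded to the terminal C8, which bears one hydrogen. The atoms that have to meet are O2 and C8. In the product `[CH2:1]=[C:7]=[CH:8][O:2][N:9](C)c1cccc(Cl)c1`, O2 is the link between N9 and C8, and both N9 and O2 are neutral. C7-C1 rises to a double bond and C8-C7, triple in the reactant, is now a double bond, giving an allene with C7 at its centre, one hydrogen on C8 and a terminal methylene at C1. On geometries from B3LYP-D3(BJ)/def2-SVP throughout: electronic energies in the gas phase, with barriers from the reactant at its lowest located minimum. Between B3LYP/def2-SVP and B3LYP-D3(BJ)/def2-SVP this step's barrier moves by +0.3 kcal/mol: from 12.2 kcal/mol to 12.5 kcal/mol. Its class, 36 steps computed alike, has a median of 0.0 kcal/mol for that change, with eight of ten from -1.3 kcal/mol to +0.3 kcal/mol: this step lies at the upper edge of that span. The class's median move, 0.0 kcal/mol, is slight, and the allowance is what counts; for a next step of this class computed alike, add the class's median to its barrier at B3LYP/def2-SVP and allow 1.3 kcal/mol either way for the barrier at B3LYP-D3(BJ)/def2-SVP: in eight of ten cases or more a counted step stayed within the allowance. Before anything is added, this step's two barriers stand 0.3 kcal/mol apart; counting the median in, the sum is 12.2 kcal/mol, the distance 0.3 kcal/mol: within the allowance. This step belongs to the 36 steps counted. With the geometries unchanged, a better level, ωB97M-V/def2-TZVP, gives this step a barrier of 22.4 kcal/mol.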